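Here is the step on the board, and you see only what the forecaster saw: `C1(N(CC[N:8](CC)CCC[CH2:4][Br:9])[C@H](c2c(cccc2)N1)c1ccccc1)=O>>c1ccccc1[C@@H]1N(C(=O)Nc2c1cccc2)CC[N+:8]1(CC)[CH2:4]CCC1.[Br-:9]`. What comes to mind at once? The forecaster reasoned that charge would separate here, since a neutral molecule would give an ion pair. As drawn, the step is a cyclisation in which an amine displaces bromide from its own chain. Read the drawing with me. N8 carries an ethyl group and two other chains, and one of those chains bears Br9 on its C4. The product has a new five-membered ring, and bromide appears as a separate ion.

How high should the climb be? The forecaster argued that in the gas phase only the mutual attraction of the two ions would pay for this separation of charge. It reasoned that the price should show in the barrier. The forecaster expected help from two quarters. A trialkylamine nitrogen should be a good nucleophile, and bromide should be a good leaving group because its bond to carbon would be weak. The forecaster also reasoned that closing a ring within one molecule would carry no association penalty in the electronic energy.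

And what should the transition state look like? The forecaster pictured a late transition state because charge would have to separate. It expected C4-Br9 to be stretched well beyond a normal length for that bond. It expected N8-C4 to be longer than the final bond but short, because the ring tether would hold the nitrogen close.

Now open the calculation. Energies and structures were produced by a neural network potential, OrbMol v2. Energies are gas-phase electronic energy, counted from the path's first minimum.

So how high is the climb? The computation yields a barrier of 22.0 kcal/mol. The blind forecast of 23.0 kcal/mol for the barrier came out 1.0 kcal/mol too high. What about the balance of the whole step? The step comes with a -8.6 kcal/mol reaction energy, between the path's two minima, the products staying together as an ion pair. A single starting conformer lies behind the barrier.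

Next, how far have the two bonds changed at the transition state? The bond orders are of Wiberg's kind, taken from GFN2-xTB. The saddle point has an N8-C4 bond order of 0.32 at the transition state beside a C4-Br9 bond order of 0.56. By these bond orders, the transition state lies earlier than the forecaster pictured.

Now the lengths, beginning with the bond to bromine. The reactant has C4-Br9 at 1.95 Å at the reactant end, and the saddle point has a C4-Br9 distance of 2.49 Å in the transition structure. The guess of 2.60 Å for C4-Br9 lay 0.11 Å too long. What of the new bond? The product ring holds an N8-C4 distance of 1.53 Å at the path's end, and the saddle point has an N8-C4 separation of 2.06 Å in the transition structure. The guess of 2.05 Å for N8-C4 proved 0.01 Å too short. The potential imitates ωB97M-V with def2-TZVPD.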